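Student: If a paper quotes a barrier for this allyl vinyl ether rearrangement, how far does that number depend on the level at which it was obtained?

Tutor: Start with the structure, `Fc1ccc(/[CH:9]=[CH:3]\[O:7][CH2:1][CH:6]=[CH2:5])cc1`. O7 sits between two pieces of carbon chain. On one side it is bonded to C3, and C3 is doubly bonded to C9, which carries the fluorophenyl ring. On the other side it is bonded to the methylene carbon C1, then comes C6, which is doubly bonded to the terminal methylene carbon C5. The fluorine stands at the opposite end of the aromatic ring from C9 and is bonded to none of the reacting atoms.

Now the product, `Fc1ccc([C@@H:9]([CH2:5][CH:6]=[CH2:1])[CH:3]=[O:7])cc1`. C9-C5 forms, and O7-C1 breaks. C3-O7 rises to a double bond, which gives the aldehyde, and C1-C6 rises to a double bond, which gives the new terminal alkene. C9-C3 drops to a single bond, and C6-C5 drops to a single bond. C9 ends up bearing four different groups. At the saddle point the reacting atoms form a ring of six atoms, in a chair shape.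

The saddle point and the minima on both sides were optimised at B3LYP-D3(BJ)/def2-SVP; every other level is a single point on those geometries. How high is the barrier there, what does the step give back, and what does each other level make of it? A convention comes before the energies: unless something else is named, an energy here is an electronic energy at B3LYP-D3(BJ)/def2-SVP in the gas phase, and a barrier is counted from the reactant at its lowest located minimum.

At the geometry's own level the step has a barrier in electronic energy above the reactant at its lowest located minimum at B3LYP-D3(BJ)/def2-SVP in the gas phase that comes to 25.1 kcal/mol. Its companion is a reaction energy in electronic energy between the separate, relaxed molecules of the two sides at B3LYP-D3(BJ)/def2-SVP in the gas phase that comes to -13.2 kcal/mol.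

Take the same name without its correction term next: going from B3LYP-D3(BJ)/def2-SVP to B3LYP/def2-SVP//B3LYP-D3(BJ)/def2-SVP, in electronic energy in the gas phase, raises the barrier, counted from the reactant at its lowest located minimum, by 5.3 kcal/mol. The value itself is a barrier in electronic energy above the reactant at its lowest located minimum at B3LYP/def2-SVP//B3LYP-D3(BJ)/def2-SVP in the gas phase that comes to 30.4 kcal/mol.

Next the other basis set: going from B3LYP-D3(BJ)/def2-SVP to B3LYP-D3(BJ)/def2-TZVP//B3LYP-D3(BJ)/def2-SVP, in electronic energy in the gas phase, moves the barrier, counted from the reactant at its lowest located minimum, by 0.9 kcal/mol, which counts as about the same. That single point yields a barrier in electronic energy above the reactant at its lowest located minimum at B3LYP-D3(BJ)/def2-TZVP//B3LYP-D3(BJ)/def2-SVP in the gas phase that comes to 24.1 kcal/mol.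

On to another family, where going from B3LYP-D3(BJ)/def2-SVP to M06-2X/6-31G(d)//B3LYP-D3(BJ)/def2-SVP, in electronic energy in the gas phase, raises the barrier, counted from the reactant at its lowest located minimum, by 6.6 kcal/mol. Here the step has a barrier in electronic energy above the reactant at its lowest located minimum at M06-2X/6-31G(d)//B3LYP-D3(BJ)/def2-SVP in the gas phase that comes to 31.7 kcal/mol.

Two levels remain. For one of them, going from B3LYP-D3(BJ)/def2-SVP to ωB97X-D/def2-SVP//B3LYP-D3(BJ)/def2-SVP, in electronic energy in the gas phase, raises the barrier, counted from the reactant at its lowest located minimum, by 7.2 kcal/mol. For the other, going from B3LYP-D3(BJ)/def2-SVP to ωB97M-V/def2-TZVP//B3LYP-D3(BJ)/def2-SVP, in electronic energy in the gas phase, raises the barrier, counted from the reactant at its lowest located minimum, by 6.2 kcal/mol.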